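In `C/[N+:6]([CH2-:8])=[CH:5]/C#N.N#C[C:7]#[CH:4]>>C[N:6]1[CH2:8][C:7](C#N)=[CH:4][C@H:5]1C#N` you see a cyano group on C5 and another on C7, while C8 and C4 carry no group but hydrogen. The step drawn here, read from left to right, is a 1,3-dipolar cycloaddition of an azomethine ylide to an alkyne. What are the two molecules on the left? `[CH2-:8]/[N+:6](C)=[CH:5]\C#N` is the ylide: you find a formal positive charge on N6, which also bears a methyl group, and a formal negative charge on C8, a methylene end. `[CH:4]#[C:7]C#N` is the alkyne, with C4 as its terminal carbon and C7 at the other end of the triple bond. And on the right? `C[N:6]1[CH2:8][C:7](C#N)=[CH:4][C@H:5]1C#N` is one neutral molecule, a five-membered ring with one nitrogen in it. Which bonds are new? There are two: C5-C4 forms and C8-C7 forms, each joining a carbon of the ylide to a carbon of the alkyne. Which bonds are gone? As drawn, none breaks outright. C4-C7, a triple bond on the left, is a double bond on the right. The carbon-nitrogen double bond of the ylide is a single bond in the product, and both formal charges are gone. The product is drawn with a defined configuration at C5. A single level serves throughout, B3LYP-D3(BJ)/def2-SVP in the gas phase, for geometries and harmonic frequencies too; for both reaction energies the reactant side's energy is taken off the product side's: a difference between the separate, relaxed molecules of the two sides; throughout this class two molecules become one; each species counts as an ideal gas at 1 atm, 298.15 K. A correction of +16.7 kcal/mol leads from this step's reaction energy of -72.2 kcal/mol in electronic energy to -55.5 kcal/mol in free energy. The entropy term alone comes to +13.6 kcal/mol: the product is one molecule where two moved and turned freely, and that motion is now vibration; the rest of the correction, +3.1 kcal/mol, is zero-point energy and thermal enthalpy. Across all classes, over 22,021 computed steps in which two molecules become one (none larger than 28 non-hydrogen atoms), the corrections centre on a median of +18.1 kcal/mol, with four in five between +16.1 kcal/mol and +19.7 kcal/mol; where no class is known, add 18.1 kcal/mol to the electronic reaction energy and keep a margin of 2.0 kcal/mol. That count is mostly of cycloadditions, though, and a whole class of any kind can lie outside its margin, often at about 15 kcal/mol. In this one class 482 steps are counted: median correction +17.9 kcal/mol, four fifths of them between +16.3 kcal/mol and +19.5 kcal/mol; this step lies inside that range. With the class known, add 17.9 kcal/mol to a further step's electronic reaction energy to get the one in free energy, with a margin of 1.6 kcal/mol (how far that range reaches from its median); it is the correction's spread that the margin measures: how accurate the reaction energy is at this level is another matter. Here the rule by the count of molecules yields -54.1 kcal/mol and the calculation -55.5 kcal/mol: a gap of 1.4 kcal/mol, inside that rule's margin of 2.0 kcal/mol. The class's rule on this step: -72.2 kcal/mol plus 17.9 kcal/mol gives -54.3 kcal/mol, 1.2 kcal/mol from the computed -55.5 kcal/mol, inside the class's margin of 1.6 kcal/mol; the nearer estimate is the class's.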